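`COC(=O)[N-:9]/[N+:4](C)=[N:1]/C.N#CC[CH:6]=[CH2:3]`

The labels N1, N4, N9, C3 and C6 mark the atoms whose bonds have to be made and changed: `COC(=O)[N-:9]/[N+:4](C)=[N:1]/C.N#CC[CH:6]=[CH2:3]>>COC(=O)[N:9]1[N:4](C)[N:1](C)[C@@H:6](CC#N)[CH2:3]1`. As drawn, from left to right, this step is a 1,3-dipolar cycloaddition of an azimine to an alkene. On the left stands the azimine, an open chain of three nitrogens, N9, N4 and N1. N9 carries the formal negative charge and a methoxycarbonyl group, which makes that end of the chain a methyl carbamate. N4 carries the formal positive charge and a methyl group. N1, joined to N4 by the double bond, carries a methyl group of its own. The partner is a terminal alkene: C3 is the methylene end of the double bond, and C6 is the alkene carbon that bears the cyanomethyl group. Two bonds form. N1-C6 ties the methyl-bearing end of the chain to the substituted alkene carbon, and N9-C3 ties the carbamate nitrogen to the methylene end. N1-N4 drops to a single bond, and C6-C3 drops to a single bond. The product is a neutral, saturated five-membered ring of N9, N4, N1, C6 and C3, with the formal charges on N9 and N4 gone. C6 is now a stereocentre, drawn as one defined configuration. Each reaction energy is taken between the separate, relaxed molecules of the two sides; all energies are electronic energies in the gas phase; the geometries come from B3LYP-D3(BJ)/def2-SVP and stay the same at both levels. At B3LYP/def2-SVP this step's reaction energy is -33.3 kcal/mol; at B3LYP-D3(BJ)/def2-SVP it is -44.1 kcal/mol: a shift of -10.8 kcal/mol. For this class (232 counted steps), the shift has a median of -9.4 kcal/mol, eight of ten from -10.9 kcal/mol to -7.8 kcal/mol; this step, one of those counted, lies inside that span. As to a further step of the class, the estimate of the reaction energy at B3LYP-D3(BJ)/def2-SVP is the value at B3LYP/def2-SVP less 9.4 kcal/mol, usually to within 1.6 kcal/mol, that span's farthest reach from its median; what the margin covers is the shift's spread among the counted steps, not the error of either level. Applied to this step, the rule turns -33.3 kcal/mol into -42.7 kcal/mol (less 9.4 kcal/mol); the value computed at B3LYP-D3(BJ)/def2-SVP is -44.1 kcal/mol; the difference, 1.4 kcal/mol, is inside the margin.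

How often such an estimate holds was counted on some computed cases of the class; for further cases it may hold less often.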